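Student: Looking at `C[N-:7][N+:5]#[C:8]C(F)(F)F.C1C[C:2](=[O:9])CCO1>>C[N:7]1[N:5]=[C:8](C(F)(F)F)[O:9][C:2]12CCOCC2`, which bonds have to be made and broken, and what does each reacting atom carry?

Tutor: Two bonds have to be made, C8-O9 and N7-C2, and two drawn multiple bonds give way: C8-N5 drops from a triple to a double bond, and O9-C2 drops to a single bond. As drawn, from left to right, this step is a 1,3-dipolar cycloaddition of a nitrile imine to a carbonyl group.

Take the first molecule, `C[N-:7][N+:5]#[C:8]C(F)(F)F`. Its three reacting atoms form the chain N7, N5, C8. N7 bears a methyl group and the formal negative charge, and a single bond joins it to N5. N5 bears the formal positive charge and holds the triple bond to C8, and C8 carries the trifluoromethyl group.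

The second molecule, `[O:9]=[C:2]1CCOCC1`, is a six-membered cyclic ketone whose ring holds five carbons and one oxygen. C2 is the carbonyl carbon and O9 its oxygen. On either side, two methylene groups stand between C2 and the ring oxygen.

The two ends of the chain meet the two ends of the carbonyl group: N7 binds C2, and C8 binds O9. In the product, `C[N:7]1[N:5]=[C:8](C(F)(F)F)[O:9][C:2]12CCOCC2`, the new feature is a five-membered ring of N7, N5, C8, O9 and C2, and the formal charges are gone. C2 is now a spiro centre, shared by this ring and the six-membered ring. N7 bears its methyl group beside its bonds to N5 and C2, and C8 bears the trifluoromethyl group beside its double bond to N5 and its single bond to O9.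

The geometries come from B3LYP-D3(BJ)/def2-SVP; the barriers, electronic energies in the gas phase, count from the separated molecules. From B3LYP-D3(BJ)/def2-SVP to B3LYP-D3(BJ)/def2-TZVP this step's barrier goes from 5.1 kcal/mol to 10.2 kcal/mol: by +5.1 kcal/mol. Its class, 39 steps computed alike, has a median of +2.9 kcal/mol for that change, with eight of ten from +2.4 kcal/mol to +4.7 kcal/mol: this step lies over the upper end of that span. For a next step of this class computed alike: add the class's median to the barrier at B3LYP-D3(BJ)/def2-SVP and allow for 1.8 kcal/mol: in eight of ten or more of these steps the sum lay that near the barrier at B3LYP-D3(BJ)/def2-TZVP. For this step the sum did not come within the allowance: 8.0 kcal/mol, 2.2 kcal/mol from its barrier at B3LYP-D3(BJ)/def2-TZVP; taken as it is, the barrier at B3LYP-D3(BJ)/def2-SVP misses that at B3LYP-D3(BJ)/def2-TZVP by 5.1 kcal/mol; this step is itself among the 39 steps counted.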